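The groups at the reacting atoms can be read from the drawing: `C[C:4](=O)[O:7]/[CH:5]=[C:8](/C1CCCC1)[C:6](C)=[O:2]>>C[C:4](=O)[O:2]/[C:6](C)=[C:8](/C1CCCC1)[CH:5]=[O:7]`. As drawn, from left to right, this step is a 1,5-shift of an acyl group between the two oxygens of an enol ester of a 1,3-dicarbonyl compound. In the reactant, the acyl carbon C4 carries a methyl group and a carbonyl oxygen, and it is bonded to O7. O7 stands on C5, a methine carbon that bears one hydrogen and is doubly bonded to C8. C8 carries a cyclopentyl ring and C6. C6 bears a methyl group and the carbonyl oxygen O2. Across the step, O2-C4 forms and O7-C4 breaks. C6-C8 rises to a double bond and C5-O7 rises to a double bond. O2-C6 drops to a single bond and C8-C5 drops to a single bond. The product carries the acyl group on O2, which stands on the methyl-bearing carbon C6 of the new carbon-carbon double bond, and C5 is now an aldehyde carbon with O7 as its carbonyl oxygen. Gas phase, electronic energies, barriers from the reactant at its lowest located minimum; the geometries come from B3LYP-D3(BJ)/def2-SVP. Between M06-2X/def2-TZVP and ωB97M-V/def2-TZVP this step's barrier moves by -2.5 kcal/mol: from 22.6 kcal/mol to 20.1 kcal/mol. For that change the class's median is -2.2 kcal/mol over 246 steps computed alike; eight of ten lie between -2.7 kcal/mol and -1.8 kcal/mol; this step lies inside that span. An estimate for a next step of the class computed alike: its barrier at M06-2X/def2-TZVP and the class's median on top, 0.5 kcal/mol either way, for the barrier at ωB97M-V/def2-TZVP; eight of ten or more of the counted steps bear that out. Taken as it is, this step's barrier at M06-2X/def2-TZVP misses the one at ωB97M-V/def2-TZVP by 2.5 kcal/mol; with the median added the sum reads 20.4 kcal/mol and misses by 0.3 kcal/mol: within the allowance. This step belongs to the 246 steps counted.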